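`C[C@@:1](c1ccc(Br)cc1)([CH2:5][CH:2]=[CH2:3])[CH:9]=[CH2:8]`

Notes to self on what "the barrier" means for this rearrangement. Start with the groups. C1 carries four: a methyl group, a para-bromophenyl ring, a vinyl group joined through C9 and ending in C8, and an allyl group joined through C5, with C2 and C3 beyond it.

As drawn: `C[C@@:1](c1ccc(Br)cc1)([CH2:5][CH:2]=[CH2:3])[CH:9]=[CH2:8]>>C/[C:1](c1ccc(Br)cc1)=[CH:9]/[CH2:8][CH2:3][CH:2]=[CH2:5]`.

As drawn, from left to right, this step is a Cope rearrangement.

C3-C8 forms and C5-C1 breaks. C2-C5 rises to a double bond, and so does C1-C9, while C3-C2 and C9-C8 each drop to a single bond. At the transition state the reacting atoms form a ring of six atoms, a chair.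

Open questions for later me: how high is the barrier? What happens to the number when the kind of energy changes? From which point is it counted?

One convention before any energy: unless something else is named, an energy here is an electronic energy at ωB97M-V/def2-TZVP on geometries from B3LYP-D3(BJ)/def2-SVP in the gas phase and a barrier is counted from the reactant at its lowest located minimum. Begin with the bare electronic energy, where the calculation gives the step a 38.0 kcal/mol barrier in electronic energy above the reactant at its lowest located minimum at ωB97M-V/def2-TZVP//B3LYP-D3(BJ)/def2-SVP in the gas phase.

Zero-point energy is the vibrational energy that a molecule keeps even in its lowest vibrational state. With that term included, the step has a 37.0 kcal/mol barrier in electronic energy with zero-point energy above the reactant at its lowest located minimum at ωB97M-V/def2-TZVP//B3LYP-D3(BJ)/def2-SVP in the gas phase.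

Enthalpy is the next kind, with a 36.5 kcal/mol barrier in enthalpy above the reactant at its lowest located minimum at ωB97M-V/def2-TZVP//B3LYP-D3(BJ)/def2-SVP in the gas phase. The same comparison on the geometry level: at B3LYP-D3(BJ)/def2-SVP in the gas phase, enthalpy in place of electronic energy lowers the barrier, counted from the reactant at its lowest located minimum, by 1.5 kcal/mol.

Free energy comes next, and the harmonic treatment brings a 38.2 kcal/mol barrier in free energy (harmonic, 1 atm) above the reactant at its lowest located minimum at ωB97M-V/def2-TZVP//B3LYP-D3(BJ)/def2-SVP in the gas phase. Treating the low modes after Grimme brings a 37.8 kcal/mol barrier in free energy (low modes after Grimme, 1 atm) above the reactant at its lowest located minimum at ωB97M-V/def2-TZVP//B3LYP-D3(BJ)/def2-SVP in the gas phase.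

Then the standard state. Changing it in the harmonic treatment brings a 38.2 kcal/mol barrier in free energy (harmonic, 1 M) above the reactant at its lowest located minimum at ωB97M-V/def2-TZVP//B3LYP-D3(BJ)/def2-SVP in the gas phase. Making the same change with the Grimme treatment brings a 37.8 kcal/mol barrier in free energy (low modes after Grimme, 1 M) above the reactant at its lowest located minimum at ωB97M-V/def2-TZVP//B3LYP-D3(BJ)/def2-SVP in the gas phase.

Now the starting point of the count. One molecule reacts here, with no partner to separate from. Start the count at the foot of the path itself, and the step has a 35.5 kcal/mol barrier in electronic energy above the minimum at the reactant end of the path at ωB97M-V/def2-TZVP//B3LYP-D3(BJ)/def2-SVP in the gas phase.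

Where does the step lead? The step has a -6.4 kcal/mol reaction energy in electronic energy between the minima at the two ends of the path at ωB97M-V/def2-TZVP//B3LYP-D3(BJ)/def2-SVP in the gas phase. The step shows a -8.4 kcal/mol reaction energy in electronic energy between the minima at the two ends of the path at B3LYP-D3(BJ)/def2-SVP in the gas phase.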